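Two starting structures meet here, and four paths leave them. The diene `Br/[CH:3]=[CH:6]/[CH:9]=[CH2:1]` bears bromine on C3 and ends in a methylene group at C1. The dienophile `O=C1OCC[C:2]1=[CH2:4]` has a ring of five atoms, and its ring carbon C2, next to the carbonyl group, carries the exocyclic methylene C4. Two new carbon-carbon bonds must form, and the paths differ in which ends pair up. The meta pairing, drawn for the exo meta path as `Br/[CH:3]=[CH:6]/[CH:9]=[CH2:1].O=C1OCC[C:2]1=[CH2:4]>>O=C1OCC[C@:2]12[CH2:1][CH:9]=[CH:6][C@@H:3](Br)[CH2:4]2`, joins C1 to C2 and C3 to C4. The ortho pairing, drawn for the endo ortho path as `Br/[CH:3]=[CH:6]/[CH:9]=[CH2:1].O=C1OCC[C:2]1=[CH2:4]>>O=C1OCC[C@@:2]12[C@@H:3](Br)[CH:6]=[CH:9][CH2:1][CH2:4]2`, joins C1 to C4 and C3 to C2. Each pairing then comes in two shapes: the carbonyl group next to C2 points towards the inner carbons C9 and C6 in the endo shape and away from them in the exo shape. The remaining two products are drawn as `O=C1OCC[C@:2]12[CH2:4][CH2:1][CH:9]=[CH:6][C@H:3]2Br` for exo ortho and `O=C1OCC[C@:2]12[CH2:1][CH:9]=[CH:6][C@H:3](Br)[CH2:4]2` for endo meta. In each product, C9-C6 has become a double bond, while C1-C9, C6-C3 and C2-C4 have dropped to single bonds.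

For the progress of the bonds, the bond orders are of Wiberg's kind, in the IAO basis, at B3LYP-D3(BJ)/def2-SVP. How far have the new bonds come at each transition state? How high is each barrier? Can one path be named ahead of the others?

At each transition state the reacting atoms form a ring of six atoms. Taking the paths in the sequence exo meta, endo ortho, exo ortho, endo meta, the optimised structures begin with lengths of 2.41 Å for C1-C2 and 2.14 Å for C3-C4 at the transition state of the exo meta path, and the two forming bonds have made 35% of their change in bond order on average. The next structure has lengths of 2.05 Å for C1-C4 and 2.54 Å for C3-C2 at the transition state of the endo ortho path, and the two forming bonds have made 35% of their change in bond order on average. The third has lengths of 2.05 Å for C1-C4 and 2.53 Å for C3-C2 at the transition state of the exo ortho path, and the two forming bonds have made 35% of their change in bond order on average. The fourth has lengths of 2.42 Å for C1-C2 and 2.13 Å for C3-C4 at the transition state of the endo meta path, and the two forming bonds have made 34% of their change in bond order on average. Across the set, the transition state is early in all four paths.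

The energies of these structures come next. The level is ωB97M-V/def2-TZVP//B3LYP-D3(BJ)/def2-SVP in the gas phase, the energies are given in electronic energy and a barrier is counted from the separated molecules, unless something else is named. In the same sequence, the calculation shows a barrier of 17.6 kcal/mol in electronic energy above the separated molecules at ωB97M-V/def2-TZVP//B3LYP-D3(BJ)/def2-SVP in the gas phase on the exo meta path. Next comes a barrier of 18.1 kcal/mol in electronic energy above the separated molecules at ωB97M-V/def2-TZVP//B3LYP-D3(BJ)/def2-SVP in the gas phase on the endo ortho path. Then comes a barrier of 17.1 kcal/mol in electronic energy above the separated molecules at ωB97M-V/def2-TZVP//B3LYP-D3(BJ)/def2-SVP in the gas phase on the exo ortho path. The remaining path has a barrier of 18.4 kcal/mol in electronic energy above the separated molecules at ωB97M-V/def2-TZVP//B3LYP-D3(BJ)/def2-SVP in the gas phase on the endo meta path.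

The series as a whole shows a range of 1.3 kcal/mol between the lowest and the highest value of the barrier in electronic energy above the separated molecules at ωB97M-V/def2-TZVP//B3LYP-D3(BJ)/def2-SVP in the gas phase in the series. Now the two exo paths, side by side. The barrier in electronic energy above the separated molecules at ωB97M-V/def2-TZVP//B3LYP-D3(BJ)/def2-SVP in the gas phase of the exo ortho path and that of the exo meta path lie 0.5 kcal/mol apart, which counts as about the same. The exo ortho path and the exo meta path lie too close to name a winner. Within the meta pairing, the barrier in electronic energy above the separated molecules at ωB97M-V/def2-TZVP//B3LYP-D3(BJ)/def2-SVP in the gas phase on the endo meta path, 18.4 kcal/mol, and that on the exo meta path, 17.6 kcal/mol, are about the same. Within the ortho pairing, the barrier in electronic energy above the separated molecules at ωB97M-V/def2-TZVP//B3LYP-D3(BJ)/def2-SVP in the gas phase on the endo ortho path, 18.1 kcal/mol, and that on the exo ortho path, 17.1 kcal/mol, are about the same.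

What sets the four transition states apart in their geometry? How evenly do the two new bonds form on each path? In rising order of the synchronicity at the transition state: the endo ortho path, 0.67, and the exo ortho path, 0.69, about the same; the endo meta path, 0.80, and the exo meta path, 0.82, about the same. Which bond has come further in the ortho pairing? At the transition state of the endo ortho path, C1-C4 is further along than C3-C2, and at the transition state of the exo ortho path, C1-C4 is further along than C3-C2.

Beyond the transition states lie the four products. The first of them, in the same sequence, comes to a reaction energy of -49.9 kcal/mol in electronic energy between the separate, relaxed molecules of the two sides at ωB97M-V/def2-TZVP//B3LYP-D3(BJ)/def2-SVP in the gas phase on the exo meta path. The second comes to a reaction energy of -46.7 kcal/mol in electronic energy between the separate, relaxed molecules of the two sides at ωB97M-V/def2-TZVP//B3LYP-D3(BJ)/def2-SVP in the gas phase on the endo ortho path. The third comes to a reaction energy of -48.5 kcal/mol in electronic energy between the separate, relaxed molecules of the two sides at ωB97M-V/def2-TZVP//B3LYP-D3(BJ)/def2-SVP in the gas phase on the exo ortho path. The fourth comes to a reaction energy of -49.0 kcal/mol in electronic energy between the separate, relaxed molecules of the two sides at ωB97M-V/def2-TZVP//B3LYP-D3(BJ)/def2-SVP in the gas phase on the endo meta path.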